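Look at the two molecules on the board and start with what hangs on the reacting atoms. Take the methylthio member: the furan is `CSc1ccco1`, the open-chain partner is `CO/C=C/C#N`, and the labelled reaction is `CS[c:6]1o[cH:2][cH:5][cH:8]1.CO/[CH:7]=[CH:1]/C#N>>CO[C@H:7]1[C@H:2]2O[C@:6](SC)([CH:8]=[CH:5]2)[C@@H:1]1C#N`. The furan is a ring of five atoms. C6 is bonded to the ring oxygen and carries the methylthio group, and C2, on the other side of that oxygen, carries a hydrogen. C8 stands next to C6 and C5 stands next to C2. In the open-chain partner, C1 and C7 share the double bond. C1 carries the cyano group and C7 carries a methoxy group.

Which bonds change? Two new bonds form. C6-C1 forms and C2-C7 forms. The carbon with the cyano group meets the furan carbon with the methylthio group, and the carbon with the methoxy group meets the furan carbon with the hydrogen. Inside the furan, C8-C5 rises to a double bond, while C6-C8 and C5-C2 each drop to a single bond. C1-C7 also drops to a single bond. At the transition state the reacting atoms C6, C8, C5, C2, C7 and C1 form a ring of six atoms. The ring oxygen keeps its place between C6 and C2, and in the product it bridges them. Look at C6 in that product: it is bonded to the oxygen, to C8, to C1 and to the group it carried from the start. The cyano group now sits on the carbon right beside it.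

All of that is common to the four members. What differs? One thing: the group on C6, which sits directly on a reacting atom and stays there in the product. You have the methylthio member above, then the chloro member `Cl[c:6]1[cH:8][cH:5][cH:2]o1`, the bromo member `Br[c:6]1[cH:8][cH:5][cH:2]o1` and the methoxy member `CO[c:6]1[cH:8][cH:5][cH:2]o1`. As drawn, they fall into two pairs. The chloro and bromo members put a single halogen atom on C6. The methylthio and methoxy members put a sulfur or an oxygen there, and that atom carries a methyl group. The partner is the same throughout.

Two questions are open now. How high is the climb to the transition state in each member, and what else changes from member to member along with it? For that you need energies. The level is ωB97M-V/def2-TZVP//B3LYP-D3(BJ)/def2-SVP in the gas phase and the energies are given in electronic energy, unless something else is named; a barrier is counted from the separated molecules. Each member's transition state is the endo one; the exo paths are not compared here.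

How high, then, is each climb? In the calculation, in rising order of the barrier in electronic energy above the separated molecules at ωB97M-V/def2-TZVP//B3LYP-D3(BJ)/def2-SVP in the gas phase: the methoxy member, 23.6 kcal/mol; the methylthio member, 25.7 kcal/mol, and the chloro member, 26.4 kcal/mol, and the bromo member, 26.5 kcal/mol, about the same. Across the four, the computed barriers span a range of 2.9 kcal/mol between the lowest and the highest value of the barrier in electronic energy above the separated molecules at ωB97M-V/def2-TZVP//B3LYP-D3(BJ)/def2-SVP in the gas phase in the series.

Now take one other quantity at a time, starting with the energy of the whole reaction, product against the two reactants. As computed, in rising order of the reaction energy in electronic energy between the separate, relaxed molecules of the two sides at ωB97M-V/def2-TZVP//B3LYP-D3(BJ)/def2-SVP in the gas phase: the methoxy member, -11.7 kcal/mol; the chloro member, -10.3 kcal/mol, and the bromo member, -10.2 kcal/mol, and the methylthio member, -9.5 kcal/mol, about the same.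

Next, go to the transition state itself and ask about the bonds. The bond orders are of Wiberg's kind, in the IAO basis, at B3LYP-D3(BJ)/def2-SVP. Where on the path does the saddle point stand? In the optimised structures, the transition state is central in all four members.

How far have the two new bonds come there, taken as a pair? The two forming bonds have made 49% of their change in bond order on average at the transition state of the methylthio member, and the two forming bonds have made 48% of their change in bond order on average at the transition state of the chloro member. For the remaining pair of members, the two forming bonds have made 48% of their change in bond order on average at the transition state of the bromo member, and the two forming bonds have made 47% of their change in bond order on average at the transition state of the methoxy member.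

Now split the pair. C6-C1 is the new bond at the carbon that carries the varied group, and you can ask how much of its change it has made. In rising order of the share of its change in bond order that C6-C1 has made at the transition state: the methoxy member, 32%, and the methylthio member, 34%, about the same; the bromo member, 40%, and the chloro member, 40%, about the same. Turn to C2-C7, the new bond at the carbon that carries a hydrogen. In rising order of the share of its change in bond order that C2-C7 has made at the transition state: the bromo member, 57%, and the chloro member, 57%, about the same; the methoxy member, 63%, and the methylthio member, 64%, about the same.

What of the methoxy member on its own? At the transition state of the methoxy member, C2-C7 is further along than C6-C1. And the methylthio member? C2-C7 is further along than C6-C1 at the transition state of the methylthio member.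

One last question: how evenly do the two new bonds change in each member? In rising order of the synchronicity at the transition state: the methoxy member, 0.67, and the methylthio member, 0.70, about the same; the chloro member, 0.82, and the bromo member, 0.83, about the same.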